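Look at the two molecules before anything else. The diene `Br/[CH:1]=[CH:3]/[CH:4]=[CH2:8]` carries a bromine on C1, and its other end, C8, is a plain methylene carbon. In the second molecule, `O=C/[CH:6]=[CH:2]/Cl`, the double bond C6-C2 has the aldehyde group on C6 and a chlorine on C2. What has to happen to reach `O=C[C@@H:6]1[CH2:8][CH:4]=[CH:3][C@H:1](Br)[C@H:2]1Cl`? Two new bonds form, C8-C6 and C1-C2. The double bonds C8-C4, C3-C1 and C6-C2 each drop to a single bond, and C4-C3 in the middle of the diene rises to a double bond. In the product, then, the bromine on C1 and the chlorine on C2 sit on neighbouring carbons of a cyclohexene, with the aldehyde group on C6 next to C2.

At the saddle point the reacting atoms form a ring of six atoms, the diene is s-cis, and the approach is endo. That geometry, like those of the minima on both sides, was optimised at B3LYP-D3(BJ)/def2-SVP in the gas phase; the other levels are single points on these geometries.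

Now you want an energy, and you need a convention for it: barriers are counted from the separated molecules; unless something else is named they are given in electronic energy, in the gas phase, at B3LYP-D3(BJ)/def2-SVP.

What remains open? How far does the barrier of this one saddle point differ between these levels, and which way?

Take the shifts before the barriers themselves. Begin with the dispersion term of the geometry's own level: at B3LYP-D3(BJ)/def2-SVP, in electronic energy, the D3(BJ) dispersion term lowers the barrier, counted from the separated molecules, by 12.1 kcal/mol. And what does the change of level do? Here the answer is that, set against B3LYP-D3(BJ)/def2-SVP, ωB97X-D/def2-TZVP//B3LYP-D3(BJ)/def2-SVP raises the barrier, counted from the separated molecules, by 9.7 kcal/mol, both in electronic energy in the gas phase.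

Only now the barriers, so that you can see each number beside the name of its level: on the geometries optimised at B3LYP-D3(BJ)/def2-SVP, the saddle point's and those of the minima on both sides, the barrier in electronic energy above the separated molecules in the gas phase comes to 11.5 kcal/mol at B3LYP-D3(BJ)/def2-SVP, 23.7 kcal/mol at B3LYP/def2-SVP and 21.2 kcal/mol at ωB97X-D/def2-TZVP.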